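Let us read the bonds that change off the drawing: `CC1C[C:2](C)(O)[C:7]1=O.[OH2:5]>>CC(C[CH:2](C)O)[C:7](=O)[OH:5]`. On the left we have a four-membered ring ketone that carries a methyl group and, next to the carbonyl, a carbon with a methyl and a hydroxyl group; beside it stands a water molecule. On the right we have an open-chain hydroxy acid. C2-H5 and C7-O5 form, O5-H5 and C2-C7 break. In the calculation the reactant end of the path is one complex in which the two partners lie side by side.

The Wiberg bond orders (IAO basis, at B3LYP-D3(BJ)/def2-SVP) of the bonds that change, each at the reactant end of the path, at the transition state and at the product end: C2-H5 0.00, 0.29, 0.92; C7-O5 0.01, 0.45, 1.10; O5-H5 0.85, 0.40, 0.00; C2-C7 0.91, 0.37, 0.00.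

C2-C7 is the ring bond between the carbonyl carbon and the carbon that bears the hydroxyl group, and C2-H5 joins that same carbon to a hydrogen of the water; at the transition state C2-C7, which breaks, has gone through 59% of its change in bond order, the most among the bonds that form or break, and C2-H5, which forms, through 31%, the least. The reacting atoms C2, C7, O5 and H5 make a ring of four atoms at the transition state. A synchronicity of 1 would mean that the bonds that form or break (C2-H5, C7-O5, O5-H5 and C2-C7) have all gone through the same share of their change in bond order at the transition state; it is 0.85.

Again reactant end, transition state, product end of the path: the named atoms' IAO charges, at B3LYP-D3(BJ)/def2-SVP, in e: H5 0.34, 0.29, 0.08; O5 -0.69, -0.61, -0.44; C7 0.38, 0.43, 0.53; C2 0.18, 0.07, 0.13.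

C2 is the ring carbon with a methyl group, a hydroxyl group and a methylene neighbour, and here on the way to the transition state C2 has become more negative by 0.11 e: the largest such shift among the named atoms. Of the whole shift in charge on the named atoms the larger part lies after the transition state. The Wiberg orders of an atom's own changing bonds, summed at the reactant end of the path, then at the transition state, then at the product end: C2 (C2-H5 and C2-C7): 0.91, 0.66, 0.92, with its lowest value at the transition state.

For water opening the ring at the C7 carbonyl group we get, from the computation, a 57.6 kcal/mol barrier in electronic energy above the separated molecules at ωB97M-V/def2-TZVP//B3LYP-D3(BJ)/def2-SVP in the gas phase.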